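Which groups sit at the reacting atoms? The reaction as drawn is `[CH:5]#[N+:8][NH-:9].CC(=O)N[CH:7]=[CH2:4]>>CC(=O)N[C@H:7]1[CH:5]=[N:8][NH:9][CH2:4]1`. As drawn, from left to right, this step is a 1,3-dipolar cycloaddition of a nitrile imine to an alkene.

What does the nitrile imine bring? In `[CH:5]#[N+:8][NH-:9]`, C5 carries one hydrogen and a triple bond to N8, which bears the formal positive charge; N9 carries one hydrogen and the formal negative charge. Neither end carries a group beyond that hydrogen.

What does the alkene bring? In `CC(=O)N[CH:7]=[CH2:4]`, C7 carries one hydrogen and the nitrogen of an acetylamino group, while C4 is a methylene end.

Which bonds change? C5-C7 forms and N9-C4 forms. C5-N8 drops to a double bond, and C7-C4 drops to a single bond.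

What comes out? The product `CC(=O)N[C@H:7]1[CH:5]=[N:8][NH:9][CH2:4]1` is a five-membered ring of C7, C5, N8, N9 and C4, with no formal charge on N8 or N9 and the acetylamino group on C7.

The geometries are those optimised in the gas phase, and a solvent model enters by single-point energies on them; barriers are told in electronic energy, at B3LYP-D3(BJ)/def2-SVP; each barrier stands above the separated molecules. This step's barrier is 7.1 kcal/mol in the gas phase and 10.1 kcal/mol in a conductor-like polarizable continuum model of acetonitrile: the change of medium shifts the barrier by +3.0 kcal/mol. With 217 steps of this class counted, the shift of the barrier has +2.2 kcal/mol as its median and +1.4 kcal/mol to +3.0 kcal/mol as the span of eight in ten; this step is one of the counted; it lies at the upper edge of that span. If a further step of this class is in question, the barrier in the gas phase plus 2.2 kcal/mol serves as the estimate of the one in the conductor-like model of acetonitrile; the margin on that is 0.8 kcal/mol, the span's greatest distance from the median; that margin is on the change of medium alone. For the step at hand, 7.1 kcal/mol plus 2.2 kcal/mol gives 9.3 kcal/mol; computed in the conductor-like model of acetonitrile, the barrier is 10.1 kcal/mol; the gap, 0.8 kcal/mol, lies inside the margin; with nothing added the gap would be 3.0 kcal/mol.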